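`COC(OC)[C:6](=[O:9])[CH2:1][SiH:3](C)C>>COC(OC)[C:6]([O:9][SiH:3](C)C)=[CH2:1]`

`C[SiH:3](C)[CH2:1][CH:6]=[O:9]>>C[SiH:3](C)[O:9][CH:6]=[CH2:1]`

Read from left to right, both reactions drawn here are of one class: each is a 1,3-shift of a silyl group from carbon to oxygen.

One change separates the two structures: C6 carries a dimethoxymethyl group in the dimethoxymethyl member and a plain hydrogen in the hydrogen member. Everything else in the drawings is shared. The dimethoxymethyl member starts from a ketone: C6 is the carbonyl carbon, double-bonded to O9, and its other neighbours are the methylene carbon C1 and the dimethoxymethyl group, which is one carbon bearing two methoxy groups and a hydrogen. The hydrogen member starts from an aldehyde built around the same C6, O9 and C1. In both, C1 is bonded to Si3, and Si3 holds two methyl groups and a hydrogen. Bond changes, same for both members: Si3-O9 forms and Si3-C1 breaks. In the drawings, C1-C6 rises to a double bond and C6-O9 drops to a single bond. Note where the changed group sits: on C6, which gains and loses no bond partner and stands directly between C1 and O9, the two atoms besides Si3 that do. Each product is a silyl enol ether: O9 carries Si3, and C1 is a terminal methylene carbon.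

The barriers are told in electronic energy, in the gas phase; either member's barrier starts from the reactant at its lowest located minimum; no lower barrier is named where the two lie within 1.0 kcal/mol; one set of geometries, from B3LYP-D3(BJ)/def2-SVP, serves both levels.

For the dimethoxymethyl member the barrier at B3LYP-D3(BJ)/def2-SVP is 38.4 kcal/mol, for the hydrogen member it is 35.0 kcal/mol; the hydrogen member's is the lower by 3.4 kcal/mol.

At B3LYP-D3(BJ)/def2-TZVP, the dimethoxymethyl member has a barrier of 35.8 kcal/mol and the hydrogen member one of 33.9 kcal/mol: the two lie 1.9 kcal/mol apart, and the hydrogen member has the lower barrier.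

The change from B3LYP-D3(BJ)/def2-SVP to B3LYP-D3(BJ)/def2-TZVP moves the dimethoxymethyl member's barrier by -2.6 kcal/mol and the hydrogen member's by -1.1 kcal/mol; the hydrogen member's barrier less the dimethoxymethyl member's makes a gap of -3.4 kcal/mol before the change and of -1.9 kcal/mol after, a move of 1.5 kcal/mol.

For the 196 pairs counted in this class, which 185 reactions make up, a gap moves by 0.4 kcal/mol in the median where a barrier moves by 1.6 kcal/mol (sizes alone), and by 0.7 kcal/mol or less in eight pairs of ten; of the 127 pairs whose gap is called at B3LYP-D3(BJ)/def2-SVP, the order is kept at B3LYP-D3(BJ)/def2-TZVP by 115, turned round by none and too close to call for 12; this pair is among those counted.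

Where a further pair of the class comes in, the gap at B3LYP-D3(BJ)/def2-SVP carries over to B3LYP-D3(BJ)/def2-TZVP as it is, within 0.7 kcal/mol in eight cases of ten; the barriers themselves move at least twice as far: 1.6 kcal/mol in the median against 0.4 kcal/mol; none of these numbers says how accurate either level is.

For this pair the gap's move is 1.5 kcal/mol: beyond the 0.7 kcal/mol of eight in ten; the order of the two holds, with the hydrogen member the lower at B3LYP-D3(BJ)/def2-SVP as at B3LYP-D3(BJ)/def2-TZVP.

How often such an estimate holds was counted on some computed cases of the class; for further cases it may hold less often.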